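`C[N+:7](=[CH2:9])[CH2-:8].COC(=O)O[CH:5]=[CH2:2]`

One position varies: the group on C5. Five groups go there: methoxycarbonyloxy, propyl, acetamido, methoxymethyl and methyl. Everything else stays the same. I fix the reaction now and draw one member in full: `C[N+:7](=[CH2:9])[CH2-:8].COC(=O)O[CH:5]=[CH2:2]>>COC(=O)O[C@@H:5]1[CH2:8][N:7](C)[CH2:9][CH2:2]1`.

The dipole is `[CH2:9]=[N+:7]([CH2-:8])C` in every member. Its middle atom is N7, and C9 and C8 are its two ends. As drawn, N7 carries a plus charge and C8 a minus charge. The partner in this drawing is `[CH2:2]=[CH:5]OC(=O)OC`, an alkene. C2 is its bare methylene end, and C5 bears the group. Two bonds form: C9-C2 and C8-C5. C9-N7 drops to a single bond. C2-C5 drops to a single bond. The product is `COC(=O)O[C@H:5]1[CH2:2][CH2:9][N:7](C)[CH2:8]1`. Its ring has five atoms: N7, C8, C5, C2 and C9. The formal charges are gone there. At the transition state the reacting atoms form a ring of five atoms in all members. That much is common ground.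

Now the other partners. They are `[CH2:2]=[CH:5]CCC` for propyl, `[CH2:2]=[CH:5]NC(C)=O` for acetamido, `[CH2:2]=[CH:5]COC` for methoxymethyl and `[CH2:2]=[CH:5]C` for methyl. Where does the change sit? Directly on C5, a reacting atom. C2 carries the same two hydrogens everywhere. I sort the members by the atom bound to C5. In the methoxycarbonyloxy member that atom is oxygen. In the acetamido member it is nitrogen. In the propyl, methoxymethyl and methyl members it is carbon. The methoxymethyl member also has an oxygen on the carbon bound to C5. Methoxycarbonyloxy and acetamido both hold a carbonyl carbon on the atom bound to C5. That is my grouping, and I keep it.

Three questions stay open. How high is each barrier? How far have the new bonds come at the transition state? Which other quantity goes along with the barrier? I take them one at a time.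

Energies come in now. The setting, unless another is named: electronic energy, ωB97M-V/def2-TZVP//B3LYP-D3(BJ)/def2-SVP, the gas phase, with a barrier measured from the separated molecules.

The barriers are next. The lowest barriers in electronic energy above the separated molecules at ωB97M-V/def2-TZVP//B3LYP-D3(BJ)/def2-SVP in the gas phase in the series are about the same: -2.3 kcal/mol for the methoxycarbonyloxy member and -1.5 kcal/mol for the methoxymethyl member. I set two more members side by side: the barrier in electronic energy above the separated molecules at ωB97M-V/def2-TZVP//B3LYP-D3(BJ)/def2-SVP in the gas phase for the propyl member, 0.4 kcal/mol, is lower than that for the acetamido member, 1.9 kcal/mol. That leaves the methyl member, with a barrier of 1.0 kcal/mol in electronic energy above the separated molecules at ωB97M-V/def2-TZVP//B3LYP-D3(BJ)/def2-SVP in the gas phase for the methyl member. Across all five, the calculation finds a range of 4.2 kcal/mol between the lowest and the highest value of the barrier in electronic energy above the separated molecules at ωB97M-V/def2-TZVP//B3LYP-D3(BJ)/def2-SVP in the gas phase in the series.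

Now the geometry of the saddle point. The bond orders are of Wiberg's kind, in the IAO basis, at B3LYP-D3(BJ)/def2-SVP. I look at C9-C2 now. In rising order of the length of C9-C2 at the transition state: the acetamido member, 2.40 Å; the methoxymethyl member, 2.49 Å, and the methyl member, 2.50 Å, and the propyl member, 2.51 Å, and the methoxycarbonyloxy member, 2.52 Å, about the same. And its bond order? In rising order of the share of its change in bond order that C9-C2 has made at the transition state: the methoxycarbonyloxy member, 22%, and the methoxymethyl member, 22%, and the methyl member, 22%, and the propyl member, 22%, about the same; the acetamido member, 30%.

I turn to C8-C5 in the acetamido member. C8-C5 at the transition state of the acetamido member, 2.48 Å, is longer than C9-C2, 2.40 Å. C8-C5 has made 27% of its change in bond order at the transition state of the acetamido member, and C9-C2 and C8-C5 are about equally far along at the transition state of the acetamido member. The methoxycarbonyloxy member comes next. C9-C2 at the transition state of the methoxycarbonyloxy member, 2.52 Å, is longer than C8-C5, 2.44 Å. C8-C5 has made 22% of its change in bond order at the transition state of the methoxycarbonyloxy member, and C8-C5 and C9-C2 are about equally far along at the transition state of the methoxycarbonyloxy member. Where on the path do the saddle points stand? The transition state is early in all five members.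

The remaining quantity is the reaction energy of each ring closure. I keep my sorting by the atom on C5. With oxygen there, the calculation gives a reaction energy for the methoxycarbonyloxy member of -75.8 kcal/mol in electronic energy between the separate, relaxed molecules of the two sides at ωB97M-V/def2-TZVP//B3LYP-D3(BJ)/def2-SVP in the gas phase. With nitrogen there, I read a reaction energy for the acetamido member of -72.4 kcal/mol in electronic energy between the separate, relaxed molecules of the two sides at ωB97M-V/def2-TZVP//B3LYP-D3(BJ)/def2-SVP in the gas phase. Among the carbon-bound groups, I have a reaction energy for the propyl member of -73.8 kcal/mol in electronic energy between the separate, relaxed molecules of the two sides at ωB97M-V/def2-TZVP//B3LYP-D3(BJ)/def2-SVP in the gas phase and a reaction energy for the methyl member of -73.4 kcal/mol in electronic energy between the separate, relaxed molecules of the two sides at ωB97M-V/def2-TZVP//B3LYP-D3(BJ)/def2-SVP in the gas phase. The group with an oxygen on its carbon comes in with a reaction energy for the methoxymethyl member of -75.9 kcal/mol in electronic energy between the separate, relaxed molecules of the two sides at ωB97M-V/def2-TZVP//B3LYP-D3(BJ)/def2-SVP in the gas phase.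

Does the reaction energy go along with the barrier here?

Among the five members, in every pair that differs in both, the lower barrier in electronic energy above the separated molecules at ωB97M-V/def2-TZVP//B3LYP-D3(BJ)/def2-SVP in the gas phase goes with the lower reaction energy between the separate, relaxed molecules of the two sides.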